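Notes to self on the ring closure of `[CH:1]#[N+:7][O-:9]` with `[CH2:4]=[C:3](Cl)C=O`.

The ring in which everything happens has five atoms: C1, N7 and O9 from the first molecule, C3 and C4 from the second. In `[CH:1]#[N+:7][O-:9]` the three atoms sit in a row, C1 triply bonded to a positively charged N7, which carries the negatively charged O9. In `O=C[C:3](Cl)=[CH2:4]` the alkene runs from the methylene carbon C4 to C3, and C3 bears both the chlorine and the aldehyde group. The product `O=C[C@@:3]1(Cl)[O:9][N:7]=[CH:1][CH2:4]1` is a five-membered ring. Whole reaction with labels: `[CH:1]#[N+:7][O-:9].O=C[C:3](Cl)=[CH2:4]>>O=C[C@@:3]1(Cl)[O:9][N:7]=[CH:1][CH2:4]1`.

Bookkeeping from the drawings. C1-C4 forms. O9-C3 forms. These are the two new ring bonds, one carbon-carbon, one carbon-oxygen. C1-N7 goes from triple as drawn to double as drawn, and C4-C3 drops to a single bond. The chlorine and the aldehyde group stay on C3, which ends up as the stereocentre with four different neighbours. Nothing is broken outright; two bonds are made and the rest is reshuffled inside the ring.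

Questions to carry along the path. Where in the stretch of bond change does the transition state lie? How high is it? Do the two new bonds close at the same pace, or one after the other? Is there any stop on the way?

Conventions, so I do not have to look them up again: bond orders are Wiberg bond orders in the IAO basis, and what follows is electronic energy at B3LYP-D3(BJ)/def2-SVP in the gas phase wherever nothing else is named, with each barrier counted from the complex of the two partners.

Start at the reactant end and look at the two gaps that have to close, carbon to carbon and oxygen to carbon. The calculation gives the following there: 3% into the stretch of the path in which the bonds change, the electronic energy at B3LYP-D3(BJ)/def2-SVP in the gas phase stands at 6.6 kcal/mol above the complex of the two partners; C1-C4 is 2.49 Å long (bond order 0.09), O9-C3 is 2.72 Å long (0.04).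

Next thing to locate is the top. According to the calculation, the transition state comes at 24% of the stretch of the path in which the bonds change, and judged by how far the bond changes have come, the transition state is early. For the height, the calculation gives an 11.3 kcal/mol barrier in electronic energy above the complex of the two partners at B3LYP-D3(BJ)/def2-SVP in the gas phase. The single point on the same geometry gives a 15.9 kcal/mol barrier in electronic energy above the complex of the two partners at ωB97M-V/def2-TZVP//B3LYP-D3(BJ)/def2-SVP in the gas phase.

Which of the two new bonds has come further at that top? In the calculation, at the transition state, C1-C4 is further along than O9-C3.

Now move past the top toward the product side and look again at the same two contacts, comparing length and bond order for each. The calculation finds that 74% into the stretch of the path in which the bonds change, the electronic energy at B3LYP-D3(BJ)/def2-SVP in the gas phase stands at -14.6 kcal/mol above the complex of the two partners; C1-C4 is 1.54 Å long (bond order 0.95), O9-C3 is 1.97 Å long (0.56).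

Any stop on the way? By the calculation, the path runs in one stage.

That leaves the sequence of the two closures, which the calculation settles: along the path O9-C3 lags behind C1-C4.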